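Start at the reactant end of the path, where every bond is still as drawn: `CO[C@@H:9]1[C:1](=O)[CH:6]=[C:8]1C(F)F>>CO/[CH:9]=[C:8](\C(F)F)[CH:6]=[C:1]=O`. The step drawn here, read from left to right, is an electrocyclic ring opening of a cyclobutenone to a vinylketene.

The reactant is a four-membered carbon ring with a ketone in it and one ring double bond. Going round it by label: C1 is the carbonyl carbon, bonded to C9 and to C6. C6 bears one hydrogen and is double-bonded to C8. C8 has no hydrogen; it bears the difluoromethyl group and is single-bonded to C9. C9 bears one hydrogen and the methoxy group, and it is drawn as a stereocentre. Every ring atom is a reacting atom, and the bonds outside the ring are drawn the same on both sides of the arrow.

Now the bookkeeping, one bond at a time, as a note to myself. C1-C9 breaks, and it is the one bond in the step that goes. C1-C6 rises to a double bond. C8-C9 rises to a double bond. C6-C8 drops to a single bond. No pair of atoms that starts out unbonded ends up bonded, so nothing closes here: the ring just opens.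

Reading the product from the oxygen end gives an open chain of four carbons. C1 is double-bonded to its oxygen and to C6, which makes up the ketene unit. C6 still bears its hydrogen and is single-bonded to C8. C8 still bears the difluoromethyl group and is double-bonded to C9. C9 is the far end of the chain, with its hydrogen and its methoxy group, and it is now an alkene carbon with no stereocentre left.

What to keep in mind about the substituents at the breaking bond: one end of C1-C9 is the carbonyl carbon, and the other end is the carbon with the methoxy group on it. The difluoromethyl group stands on C8, the direct neighbour of C9. C6 carries nothing but its hydrogen.

How far a bond has come means the share that it has made of its change in Wiberg bond order between the path's two ends; energies are electronic, at B3LYP-D3(BJ)/def2-SVP, in the gas phase, counted from the minimum at the reactant end of the path. 20.0 kcal/mol up to the saddle point, -10.0 kcal/mol from end to end of the path. The saddle point in numbers: C1-C9 2.06 Å (bond order 0.43). The 632 steps of its class, computed alike, have a median of 59% for how far the breaking bond has come at the saddle point, and eight of ten lie between 56% and 63%; here it is 54%: this step lies under the lower end of that span. Cut in two at their median reaction energy, -1.5 kcal/mol, these steps part so: the half with the lower reaction energies has its saddle points at a median of 58%, the other half at 60%: in this class the bonds have come less far at the saddle points of the steps with the lower reaction energies; this step is of the half with the lower reaction energies. Beside two other classes computed alike, from the most downhill on, each with its median reaction energy and the median of how far the bonds have come at its saddle points: 118 steps of the kind a 1,3-dipolar cycloaddition of a nitrile oxide to an alkyne: -76.2 kcal/mol, 18%; 614 steps of the kind a hetero-Diels-Alder reaction of a diene with a heterodienophile: -15.4 kcal/mol, 43%; this step's own class, 632 steps: -1.5 kcal/mol, 59%. A next step of this step's class has 4 points to allow for around the class's median: eight of ten or more of its steps keep within that; less far the lower that next step's reaction energy.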